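`C[C:8]#[N+:5][O-:4].C[C:9](F)=[CH2:1]`

Two bonds have to be made in this cycloaddition, C8-C1 and O4-C9, and none is broken outright. The partners are `C[C:8]#[N+:5][O-:4]`, in which C8 carries a methyl group and is drawn with a triple bond to N5, which in turn bears O4, and `C[C:9](F)=[CH2:1]`, whose C9 holds both a methyl group and a fluorine while C1 is an unsubstituted methylene end. The product is `C[C:8]1=[N:5][O:4][C@@:9](C)(F)[CH2:1]1`, a ring of five atoms that contains C8, N5, O4, C9 and C1. In the drawn structures C8-N5 drops to a double bond and C1-C9 drops to a single bond. At the saddle point the reacting atoms likewise form a ring of five atoms.

The structures leave several matters open. How high is the barrier? Where on the path does the transition state lie? Do the carbon-carbon and the carbon-oxygen contacts close in step, or one after the other? The path is followed here from the reactant end to the product end, with attention to the two closing distances.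

Two conventions are needed for this. For the energies, the level is B3LYP-D3(BJ)/def2-SVP in the gas phase and the energies are given in electronic energy, unless something else is named; a barrier is counted from the complex of the two partners. For the extent of bonding, the bond orders are of Wiberg's kind, in the IAO basis.

The place to begin is the reactant end of the stretch, and what there is to look at is the separation across the two open contacts of the ring. In the computed path, at 1% of the stretch of the path in which the bonds change the electronic energy at B3LYP-D3(BJ)/def2-SVP in the gas phase is 11.5 kcal/mol above the complex of the two partners, with C8-C1 at 2.55 Å (bond order 0.06), O4-C9 at 2.60 Å (0.05).

The next matter is the top of the profile. The calculation gives a barrier in electronic energy above the complex of the two partners at B3LYP-D3(BJ)/def2-SVP in the gas phase that comes to 17.4 kcal/mol. A single-point evaluation on the same geometries yields a barrier in electronic energy above the complex of the two partners at ωB97M-V/def2-TZVP//B3LYP-D3(BJ)/def2-SVP in the gas phase that comes to 19.7 kcal/mol. As to its position, the transition state comes at 27% of the stretch of the path in which the bonds change, and judged by how far the bond changes have come, the transition state is early.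

What remains is the sequence of the two closures. Each new bond has a point at which its own change reaches the midpoint, and these points can be located separately. On the carbon-carbon side, C8-C1 is half changed at 39% of the stretch of the path in which the bonds change; on the carbon-oxygen side, O4-C9 is half changed at 57% of that stretch. As for the order, along the path O4-C9 lags behind C8-C1. Whether this sequence divides the profile is a separate question, and here the path runs in one stage.

The last thing to inspect is the product end, where the two contacts can be set against the bonds drawn in the ring. There, at 97% of the stretch of the path in which the bonds change the electronic energy at B3LYP-D3(BJ)/def2-SVP in the gas phase is 35.7 kcal/mol below the complex of the two partners, with C8-C1 at 1.53 Å (bond order 0.99), O4-C9 at 1.58 Å (0.84).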